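A: We begin at the reactant end of the path, with both sides as drawn: `COC(=O)c1ccc([C:5](=[CH2:1])/[CH:4]=[CH:3]\[CH3:9])cc1>>COC(=O)c1ccc(/[C:5]([CH3:1])=[CH:4]/[CH:3]=[CH2:9])cc1`

B: What stands on the left?

A: A benzene ring carries the ester group at one ring position and C5 at the opposite one. C5 holds a methylene end, C1, by a double bond, and is joined to C4 by a single bond. C4 is double-bonded to C3. C3 carries C9, a methyl carbon, and H9 is one of the hydrogens on C9.

B: And on the right?

A: The former H9 stands on C1, which is now a methyl carbon on C5. C9 is a methylene end, double-bonded to C3. C3 is joined to C4 by a single bond, and C4 to C5 by a double bond. The ester group and the ring are the same on both sides. As drawn, from left to right, this step is a [1,5]-sigmatropic hydrogen shift.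

B: Which bonds does that drawing ask us to follow?

A: H9-C1 forms and H9-C9 breaks. In the drawing, C5-C1 drops to a single bond, C4-C5 rises to a double bond, C3-C4 drops to a single bond and C9-C3 rises to a double bond.

B: Which conventions do the numbers carry?

A: Energies are given in electronic energy at B3LYP-D3(BJ)/def2-SVP in the gas phase and a barrier is counted from the minimum at the reactant end of the path, unless something else is named. By bond order is meant the Wiberg bond order in the IAO basis, by charge the IAO charge.

B: Then take the path. What do we watch?

A: Watch H9 between C9 and C1. 3% into the stretch of the path in which the bonds change, the electronic energy at B3LYP-D3(BJ)/def2-SVP in the gas phase stands at 13.2 kcal/mol above the minimum at the reactant end of the path; H9-C1 is 2.02 Å long (bond order 0.05), H9-C9 is 1.11 Å long (0.90).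

B: Where does the transition state lie?

A: The transition state is reached at 49% of the stretch of the path in which the bonds change.

B: How do H9-C1 and H9-C9 stand at that place?

A: 49% into the stretch of the path in which the bonds change, the electronic energy at B3LYP-D3(BJ)/def2-SVP in the gas phase stands at 32.3 kcal/mol above the minimum at the reactant end of the path; H9-C1 is 1.43 Å long (bond order 0.46), H9-C9 is 1.43 Å long (0.46).

B: How high is the barrier?

A: The calculation finds a barrier of 32.3 kcal/mol in electronic energy above the minimum at the reactant end of the path at B3LYP-D3(BJ)/def2-SVP in the gas phase. Beside it stands a barrier of 37.0 kcal/mol in electronic energy above the minimum at the reactant end of the path at ωB97M-V/def2-TZVP//B3LYP-D3(BJ)/def2-SVP in the gas phase.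

B: How far have the two bonds to H9 changed at the transition state?

A: At the transition state the two forming and breaking bonds stand, on average, at 50% of their change in bond order; under 40% counts as early and over 60% as late, so it is central; the per cent of the stretch measures something else, the place on the way. Along the path the bonds change in one stage.

B: What is left to see at C1 and C9?

A: Look at those two carbons again. 95% into the stretch of the path in which the bonds change, the electronic energy at B3LYP-D3(BJ)/def2-SVP in the gas phase stands at 14.1 kcal/mol above the minimum at the reactant end of the path; H9-C1 is 1.11 Å long (bond order 0.89), H9-C9 is 2.00 Å long (0.06). The path goes on beyond the point at 95% of that stretch: the energy there is still 14.1 kcal/mol above the minimum at the product end of the path. The step has a 0.0 kcal/mol reaction energy in electronic energy between the minima at the two ends of the path at B3LYP-D3(BJ)/def2-SVP in the gas phase.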